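`c1coc([CH2:1][OH:8])n1.C1CC1[CH:4]=[O:7]>>c1coc([CH:1]=[O:8])n1.C1CC1[CH2:4][OH:7]`

`c1coc([CH2:1][OH:8])n1.COC[CH:4]=[O:7]>>c1coc([CH:1]=[O:8])n1.COC[CH2:4][OH:7]`

The two reactions drawn here belong to one class: read from left to right, each is an uncatalysed transfer of two hydrogens from an alcohol to a carbonyl group.

Both the cyclopropyl member and the methoxymethyl member start from one alcohol: a five-membered oxazole ring, with one oxygen and one nitrogen, whose carbon between these two ring heteroatoms bears a hydroxymethyl group. In that group C1 carries H1 and O8, and O8 carries H8. The other reactant in each member is an aldehyde, with C4 doubly bonded to O7. The same four bonds change in both members: H1-C1 and O8-H8 break, while H1-C4 and H8-O7 form. C1-O8 rises to a double bond and C4-O7 drops to a single bond. The one group that differs stands directly on C4, an atom that gains a bond: in the cyclopropyl member C4 is joined to a three-membered carbon ring, and in the methoxymethyl member to a methylene carbon that bears a methoxy group. The oxazole alcohol becomes its aldehyde in both members, with C1 as the carbonyl carbon. In each of the other products C4 bears the former H1 and O7, and O7 bears the former H8: cyclopropylmethanol for the cyclopropyl member and the monomethyl ether of ethylene glycol for the methoxymethyl member.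

The geometries come from the gas phase for both media; either member's barrier starts from the separated molecules; electronic energy and the level B3LYP-D3(BJ)/def2-SVP hold for every barrier here; at 1.0 kcal/mol or less a gap counts as too close to call.

For the cyclopropyl member the barrier in the gas phase is 23.2 kcal/mol, for the methoxymethyl member it is 17.6 kcal/mol; the gap is 5.6 kcal/mol, and the lower barrier is the methoxymethyl member's.

In a conductor-like polarizable continuum model of acetonitrile the calculation gives 23.4 kcal/mol for the cyclopropyl member and 19.1 kcal/mol for the methoxymethyl member: the methoxymethyl member has the lower one, by 4.3 kcal/mol.

With the change of medium the cyclopropyl member's barrier moves by +0.2 kcal/mol and the methoxymethyl member's by +1.5 kcal/mol; the gap, the methoxymethyl member's barrier less the cyclopropyl member's, goes from -5.6 kcal/mol to -4.3 kcal/mol: a move of 1.3 kcal/mol.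

Among 250 counted pairs that 226 reactions of the class form, barriers move by 2.4 kcal/mol in the median, gaps by 0.4 kcal/mol, each taken without its sign; in eight of ten pairs the gap moves by 0.9 kcal/mol at most; 136 of the pairs have a gap that is called in the gas phase: in the conductor-like model of acetonitrile the order is kept in 111 of these, turned round in none and too close to call in 25; the count holds this pair too.

Should a further pair of this class come up, the gap in the conductor-like model of acetonitrile is estimated as the gap in the gas phase, plus or minus 0.9 kcal/mol in eight cases of ten; against a gap's 0.4 kcal/mol, a barrier's own median move is 2.4 kcal/mol: twice as much or more; these numbers are on the change of medium alone, not on how true the continuum model is.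

This pair's gap moves by 1.3 kcal/mol, beyond the 0.9 kcal/mol that eight of ten keep; the methoxymethyl member has the lower barrier in the gas phase and in the conductor-like model of acetonitrile alike: the order holds.

How often such an estimate holds was counted on some computed cases of the class; for further cases it may hold less often.

With the geometries unchanged, a better level, ωB97M-V/def2-TZVP, gives gas-phase barriers of 32.5 kcal/mol for the cyclopropyl member and 28.2 kcal/mol for the methoxymethyl member.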